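Let us put the step on the board: `c12c[c:6]([Cl:7])ccc2[n+]([O-])c(c([n+]1[O-])C(=O)NCc1ccc(cc1)Cl)C.c1[c:8]([O-:2])ccc(c1)F>>c1[c:8](ccc(F)c1)[O:2][c:6]1cc2[n+](c(C(=O)NCc3ccc(Cl)cc3)c([n+](c2cc1)[O-])C)[O-].[Cl-:7]`.

The forecaster thought first of where negative charge could go once O2 attacked C6. It reasoned that this charge could flow onto the ring-fusion carbon para to C6 and on into the ring with the two N-oxide nitrogens. The forecaster judged that ring to be well activated. It expected any adduct at C6 to be shallow because chloride would leave readily and the aryl ether would form readily. It pictured a single concerted or nearly concerted step, with both bonds partial at the highest point. The forecaster expected the C6-Cl7 bond to stretch there. It expected C6-O2 to be long but clearly engaged, since a delocalised and weakly nucleophilic phenoxide should need to come close before charge moved.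

For the barrier, the forecaster looked at the partners before attack. It assumed that the phenoxide would sit at the amide hydrogen or near ring hydrogens, with much ion-dipole binding. It reasoned that moving the phenoxide to C6 on the far ring would give up much of this binding and raise the barrier. The fluorine was thought to weaken the nucleophile only slightly. The forecaster concluded that good ring activation would have to be balanced against this lost binding and a weak nucleophile.

Now we turn to the calculation. What happens here is an attack by an anionic nucleophile on a halogen-bearing aromatic carbon. Both energies and geometries stem from a neural network potential named OrbMol v2. The measure is gas-phase electronic energy, from the complex of the two partners.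

How high is the climb? We find a 12.0 kcal/mol barrier for this step. The blind forecast of 18.0 kcal/mol for the barrier came out 6.0 kcal/mol too high. For the step overall, we write down a -16.2 kcal/mol reaction energy, between the two end minima, with the products together as one complex. The barrier counts from one arrangement and conformer of the partners, and a lower one may exist.

Next we look at the bonds themselves. Bond orders (Wiberg) and charges are from GFN2-xTB. How far have they come at the transition state? The saddle point carries a C6-O2 bond order of 0.44 in the transition state, a C6-Cl7 bond order of 0.94 and a C8-O2 bond order of 1.20.

Now the distances, with the attacking oxygen on the board. The optimised structure has a C6-O2 length of 1.83 Å in the transition structure, and the guess of 1.90 Å for C6-O2 turned out 0.07 Å too long. In the product we read C6-O2 at 1.36 Å at the product end of the path.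

We move over to the chlorine. The reactant has C6-Cl7 at 1.73 Å at the reactant end. The saddle point shows a C6-Cl7 length of 1.77 Å at the transition state. The forecast of 1.95 Å for C6-Cl7 turned out 0.18 Å too long. The potential mimics ωB97M-V/def2-TZVPD. The energy of the saddle point was lowered by three tenths of a kcal/mol, to match DFT on similar steps.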